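In `C[C:6]#[N+:4][CH-:8][C:2](C1CCCC1)=[CH2:3]>>C[C:6]1=[N:4][CH:8]=[C:2](C2CCCC2)[CH2:3]1` the bond to be made is C6-C3, and every other change is a change of bond order between atoms that stay joined. The step drawn here, read from left to right, is a 1,5-electrocyclisation of a C-vinyl nitrile ylide.

What is the reactant? It is an open chain with formal charges on two neighbouring atoms. N4 carries the positive charge and C8 the negative charge. N4 is triply bonded to C6, which bears a methyl group, and singly bonded to C8, which bears one hydrogen. C8 is joined to C2, and C2 bears a cyclopentyl group and a double bond to the terminal methylene carbon C3.

Which atoms have to meet? C6 and C3 are the two ends of the reacting chain, with N4, C8 and C2 lying between them along the chain.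

Which bond orders change as drawn? C6-N4 goes from triple to double. C2-C3 drops to a single bond. C8-C2 rises to a double bond. N4 and C8 are drawn with a single bond on both sides.

What is new in the product? The new ring has five members, four carbons and one nitrogen, and the formal charges are gone. C3 is now a ring methylene group between C2 and C6, and C6 bears the methyl group and its double bond to N4.

Both barriers are electronic energies in the gas phase, counted from the reactant at its lowest located minimum, on geometries from B3LYP-D3(BJ)/def2-SVP. -2.7 kcal/mol: by so much this step's barrier moves from B3LYP-D3(BJ)/def2-SVP, 14.2 kcal/mol, to ωB97M-V/def2-TZVP, 11.5 kcal/mol. That move has a median of -2.7 kcal/mol in its class (39 steps computed alike) and runs from -3.3 kcal/mol to -2.3 kcal/mol in eight of ten: this step lies inside that span. Add the class's median to a barrier at B3LYP-D3(BJ)/def2-SVP: in eight of ten or more of these steps the sum lay within 0.6 kcal/mol of the barrier at ωB97M-V/def2-TZVP; on a next step of the class allow for as much. On this step itself 14.2 kcal/mol with the median added gives 11.5 kcal/mol, 0.0 kcal/mol from the 11.5 kcal/mol at ωB97M-V/def2-TZVP: within that allowance; without the median added the miss is 2.7 kcal/mol; this step is one of the 39 steps counted.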